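`CCC[C:6](=[O:2])/[CH:4]=[CH:5]\[O:8][Si:7](C)(C)C`

Notes to self, reading off the drawing first. A propyl chain sits on C6, three methyl groups sit on Si7, and C4 and C5 each carry one hydrogen; the reaction as drawn is `CCC[C:6](=[O:2])/[CH:4]=[CH:5]\[O:8][Si:7](C)(C)C>>CCC/[C:6]([O:2][Si:7](C)(C)C)=[CH:4]/[CH:5]=[O:8]`. As drawn, from left to right, this step is a 1,5-shift of a silyl group between the two oxygens of a silyl enol ether of a 1,3-dicarbonyl compound.

The reactant is `CCC[C:6](=[O:2])/[CH:4]=[CH:5]\[O:8][Si:7](C)(C)C`. Trace the reacting atoms from one oxygen to the other: O2, C6, C4, C5, O8, a chain of five atoms, with silicon attached at the O8 end. O2 is a carbonyl oxygen with a double bond to C6 and no other bond. C6 is a ketone carbon, flanked by the propyl chain and by C4. C4 and C5 are joined by the carbon-carbon double bond, drawn cis, with C6 and O8 on the same side of it. O8 has one single bond to C5 and one single bond to Si7. Si7 bears O8 and the three methyl groups.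

At silicon, O2-Si7 forms and O8-Si7 breaks, so the trimethylsilyl group ends up on the other oxygen. Along the chain, four bonds change order: C6-C4 rises to a double bond, C5-O8 rises to a double bond, O2-C6 drops to a single bond, and C4-C5 drops to a single bond. The propyl chain and the three methyl groups are untouched, and one molecule stands on each side of the arrow.

The product is `CCC/[C:6](=[CH:4]/[CH:5]=[O:8])[O:2][Si:7](C)(C)C`: C5 is now an aldehyde carbon that keeps its hydrogen, and C6 now bears the silylated O2, with O2 and C5 cis across the new double bond to C4.

Geometries from B3LYP-D3(BJ)/def2-SVP; on them electronic energies in the gas phase, barriers from the reactant at its lowest located minimum. +1.0 kcal/mol: by so much this step's barrier moves from B3LYP-D3(BJ)/def2-SVP, 10.8 kcal/mol, to B3LYP-D3(BJ)/def2-TZVP, 11.8 kcal/mol. In its class, 96 steps computed alike, the same change comes to +0.7 kcal/mol in the median and to between +0.2 kcal/mol and +1.4 kcal/mol in eight of ten: this step lies inside that span. Add the class's median to a barrier at B3LYP-D3(BJ)/def2-SVP: in eight of ten or more of these steps the sum lay within 0.7 kcal/mol of the barrier at B3LYP-D3(BJ)/def2-TZVP; on a next step of the class allow for as much. On this step itself 10.8 kcal/mol with the median added gives 11.5 kcal/mol, 0.3 kcal/mol from the 11.8 kcal/mol at B3LYP-D3(BJ)/def2-TZVP: within that allowance; without the median added the miss is 1.0 kcal/mol; this step is one of the 96 steps counted.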